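The forecaster thought of the sulfur of one molecule and the peroxide of the other on seeing these two structures. The drawing runs `C[S:7]c1ccoc1.Fc1ccc([C:8](=[O:3])[O:1][OH:9])cc1>>C[S@:7](c1ccoc1)=[O:9].Fc1ccc([C:8]([OH:3])=[O:1])cc1`. The step drawn here, read from left to right, is an oxidation of a sulfide or thiophene at sulfur by a peracid. Partner A is `C[S:7]c1ccoc1`, which bears S7, and partner B is `[O:3]=[C:8]([O:1][OH:9])c1ccc(F)cc1`, which bears O1, O3, H9, C8 and O9.

Start with what the drawing itself gives. In partner A, S7 is bonded to a methyl group and to a carbon of a five-membered furan ring. In partner B, a fluorinated benzene ring carries C8. C8 has a double bond to O3 and a single bond to O1, O1 is bonded to O9, and O9 carries H9. On the right of the arrow, O9 sits on S7 and the former H9 sits on O3. So S7-O9 forms, H9-O3 forms, O9-H9 breaks and O9-O1 breaks. In the acid that leaves, O1-C8 rises to a double bond and C8-O3 drops to a single bond.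

The forecaster reasoned that S7 would attack O9 as a nucleophile. It pictured a single motion in which the peroxide would break while H9 would slide over to O3. The forecaster thought that the ring on sulfur would draw away some lone-pair density and make S7 a somewhat weaker nucleophile. It thought that the electron-rich furan would keep S7 reasonably reactive. The forecaster judged that the fluorine on partner B would make the peroxide oxygen a slightly better target. It reasoned that an oxidation of this sort should be easy in electronic terms. The forecaster argued that bringing two separate molecules together should add an entropy cost. It concluded that the barrier in free energy would be built from those two parts.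

For the saddle point, the forecaster expected the attack by sulfur and the peroxide cleavage to run ahead of the proton. It expected O9-O1 to be clearly stretched there. H9 should stay bonded to O9, with O9-H9 lengthened only slightly. The forecaster inferred from the breaking peroxide, the unmoved proton and the strongly exergonic balance that the transition state would be central.

Now to the calculation. The level is ωB97M-V/def2-TZVP//B3LYP-D3(BJ)/def2-SVP in the gas phase and the energies are given in free energy (harmonic, 1 atm), unless something else is named; a barrier is counted from the separated molecules. Across the whole drawing the calculation gives a reaction energy of -42.6 kcal/mol in free energy (harmonic, 1 atm) between the separate, relaxed molecules of the two sides at ωB97M-V/def2-TZVP//B3LYP-D3(BJ)/def2-SVP in the gas phase. The path runs in one stage, with a single imaginary frequency of 316i cm-1 at its saddle point. For the crossing of that saddle point the computed answer is a 24.8 kcal/mol barrier in free energy (harmonic, 1 atm) above the separated molecules at ωB97M-V/def2-TZVP//B3LYP-D3(BJ)/def2-SVP in the gas phase. The blind forecast of 20.0 kcal/mol for the barrier in free energy (harmonic, 1 atm) above the separated molecules at ωB97M-V/def2-TZVP//B3LYP-D3(BJ)/def2-SVP in the gas phase was 4.8 kcal/mol too low.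

The peroxide is the bond a chemist looks at next, and the optimised structures have O9-O1 measuring 1.42 Å at the reactant end of the path and O9-O1 measuring 1.82 Å at the transition state. The forecast of 1.90 Å for O9-O1 was 0.08 Å too long, which counts as a hit. The hydroxyl group on the same oxygen comes with O9-H9 measuring 0.99 Å at the reactant end of the path and O9-H9 measuring 1.01 Å at the transition state. The forecast of 1.02 Å for O9-H9 was 0.01 Å too long, which counts as a hit. The new bonds show S7-O9 measuring 2.15 Å and H9-O3 measuring 1.67 Å. Across the arrow, the finished molecules have S7-O9 measuring 1.53 Å at the product end of the path and H9-O3 measuring 1.01 Å.

Which way do electrons move between the two molecules? The gap from the HOMO of partner B to the LUMO of partner A at B3LYP-D3(BJ)/def2-SVP, 7.4 eV, is larger than the gap from the HOMO of partner A to the LUMO of partner B at B3LYP-D3(BJ)/def2-SVP, 4.2 eV. The charges are IAO charges and the bond orders are of Wiberg's kind, in the IAO basis, at B3LYP-D3(BJ)/def2-SVP. On those terms, partner A has given up 0.44 e of charge at the transition state, and partner B has taken up 0.44 e of charge at the transition state. The sulfur atom shows a charge of 0.14 e on S7 at the reactant end of the path and a charge of 0.46 e on S7 at the transition state. The oxygen that remains on partner B, O1, shows a charge of -0.16 e on O1 at the reactant end of the path and a charge of -0.36 e on O1 at the transition state.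

How far has each bond come at the top of the climb? The two heavy-atom bonds around O9 have an S7-O9 bond order of 0.44 and an O9-O1 bond order of 0.51. Around the proton the structure has an O9-H9 bond order of 0.72 and an H9-O3 bond order of 0.14. The carboxyl carbon has an O1-C8 bond order of 1.29 and a C8-O3 bond order of 1.57. Put as progress, S7-O9 has covered 38% of the way to its product bond order, and O9-O1 has covered 48% of the way to its product bond order. For the proton, O9-H9 has covered 6% of the way to its product bond order, and H9-O3 has covered 13% of the way to its product bond order. Along the path H9-O3 and O9-H9 change together. Along the path O9-H9 lags behind O9-O1, and along the path O9-H9 lags behind S7-O9. In the motion across the saddle point, S7-O9 makes up 52% of the stretching of the four forming and breaking bonds in the imaginary mode, and O9-O1 makes up 46% of the stretching of the four forming and breaking bonds in the imaginary mode. On average the four forming and breaking bonds stand at 26% of their change in bond order at the transition state. The blind forecast that the transition state would be central does not hold: the saddle point is early.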